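`O=[N:1][CH2:2][CH2:8][CH2:6]O`

The ring comes first: at the saddle point the reacting atoms N1, C2, C8 and C6 form a ring of four atoms. I read the rest off the drawn structures. The reactant is `O=[N:1][CH2:2][CH2:8][CH2:6]O`. N1 carries the nitroso oxygen and is bonded to C2. C2 is joined to C8, C8 to C6, and C6 bears the hydroxyl group. The products are `O=[N:1][CH2:6]O` and `[CH2:2]=[CH2:8]`.

Now the bonds, one at a time. C2-N1 breaks. C6-C8 breaks. C6-N1 forms. C2-C8 rises to a double bond. That frees C2 and C8 as ethene, and the carbon with the hydroxyl group ends up on the nitroso nitrogen. One bond forms and two break, all in the same step. Good, the bookkeeping is closed.

I need energies now, and a convention for them. In what I write below, energies are given in electronic energy at B3LYP-D3(BJ)/def2-SVP in the gas phase, unless something else is named, and a barrier is counted from the minimum at the reactant end of the path. The saddle point and the minima on both sides were optimised at B3LYP-D3(BJ)/def2-SVP. Every other level is a single point on those geometries.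

My questions are these. What does the dispersion term do to the barrier of this step? What does each change of level do to it? How high is the barrier at each level?

I start with the dispersion term. The computed comparison says that at B3LYP-D3(BJ)/def2-SVP, in electronic energy, the D3(BJ) dispersion term moves the barrier, counted from the minimum at the reactant end of the path, by 0.4 kcal/mol, which counts as about the same.

Now I turn to the changes of level. For this saddle point, in electronic energy in the gas phase, the change from B3LYP-D3(BJ)/def2-SVP to M06-2X/def2-TZVP//B3LYP-D3(BJ)/def2-SVP raises the barrier, counted from the minimum at the reactant end of the path, by 8.5 kcal/mol. Then the remaining level: in electronic energy in the gas phase, the change from B3LYP-D3(BJ)/def2-SVP to ωB97M-V/def2-TZVP//B3LYP-D3(BJ)/def2-SVP raises the barrier, counted from the minimum at the reactant end of the path, by 9.3 kcal/mol.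

The shifts are noted. Now the barriers themselves, in the same order of levels. In the calculation, the barrier in electronic energy above the minimum at the reactant end of the path in the gas phase, always with the saddle point and the minima on both sides as optimised at B3LYP-D3(BJ)/def2-SVP, comes to 63.8 kcal/mol at B3LYP-D3(BJ)/def2-SVP, 64.2 kcal/mol at B3LYP/def2-SVP, 72.3 kcal/mol at M06-2X/def2-TZVP and 73.1 kcal/mol at ωB97M-V/def2-TZVP.

The reaction energies stay apart from the barriers. How do the two ends of the path stand to each other? With the geometry's own level the calculation finds a reaction energy in electronic energy between the minima at the two ends of the path at B3LYP-D3(BJ)/def2-SVP in the gas phase that comes to 25.1 kcal/mol. Leaving out the dispersion term gives a reaction energy in electronic energy between the minima at the two ends of the path at B3LYP/def2-SVP//B3LYP-D3(BJ)/def2-SVP in the gas phase that comes to 23.5 kcal/mol. The next single points yield a reaction energy in electronic energy between the minima at the two ends of the path at M06-2X/def2-TZVP//B3LYP-D3(BJ)/def2-SVP in the gas phase that comes to 25.1 kcal/mol. I close with a reaction energy in electronic energy between the minima at the two ends of the path at ωB97M-V/def2-TZVP//B3LYP-D3(BJ)/def2-SVP in the gas phase that comes to 24.6 kcal/mol.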